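`C[N+:2](=[CH2:9])[CH2-:4].CO[CH:3]=[CH2:8]`

What does a vinyl group on C9 do to the barrier and the transition state when this dipole adds to a methoxy alkene? The hydrogen member is drawn as `C[N+:2](=[CH2:9])[CH2-:4].CO[CH:3]=[CH2:8]>>CO[C@H:3]1[CH2:4][N:2](C)[CH2:9][CH2:8]1`. The dipole `[CH2:9]=[N+:2]([CH2-:4])C` has a methyl group on its middle atom N2 and two methylene ends, C9 and C4. The alkene `[CH2:8]=[CH:3]OC` has a methoxy group on C3, and C8 is its bare methylene end. Two bonds form, C9-C8 and C4-C3, and the product `CO[C@@H:3]1[CH2:8][CH2:9][N:2](C)[CH2:4]1` holds a ring of five atoms with N2 in it. The vinyl member pairs the dipole `C=C/[CH:9]=[N+:2](\[CH2-:4])C` with that alkene. Its one change is a vinyl group in place of a hydrogen on C9. That group sits directly on an atom that gains a bond.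

The forecaster reasoned that the parent dipole would be high in energy and very reactive. It reasoned that the vinyl group would spread the negative charge onto one extra carbon and would lower the energy of the reactant. The forecaster argued that forming C9-C8 would remove that conjugation, and that part of the stabilization would be paid back at the transition state. It judged that any gain from the vinyl group meeting the alkene would be weaker than this loss. The forecaster expected the hydrogen member to have the lower barrier and put a figure on the gap.

Unless the sentence names something else, read every energy as electronic energy at ωB97M-V/def2-TZVP on geometries from B3LYP-D3(BJ)/def2-SVP in the gas phase and every barrier as measured from the separated molecules. The blind forecast that the hydrogen member would have the lower barrier holds: the barrier in electronic energy above the separated molecules at ωB97M-V/def2-TZVP//B3LYP-D3(BJ)/def2-SVP in the gas phase for the vinyl member, 5.5 kcal/mol, is higher than that for the hydrogen member, 2.8 kcal/mol. On the size of the gap, the blind forecast of 2.5 kcal/mol for the gap by which the hydrogen member would lie below the other, both barriers taken in electronic energy above the separated molecules at ωB97M-V/def2-TZVP//B3LYP-D3(BJ)/def2-SVP in the gas phase, came out 0.2 kcal/mol too small, which counts as a hit. As computed, the barrier in electronic energy above the separated molecules at ωB97M-V/def2-TZVP//B3LYP-D3(BJ)/def2-SVP in the gas phase of the vinyl member lies 2.7 kcal/mol above that of the hydrogen member. For comparison, the barrier in electronic energy above the separated molecules at B3LYP-D3(BJ)/def2-SVP in the gas phase for the vinyl member, 3.0 kcal/mol, is higher than that for the hydrogen member, -0.8 kcal/mol.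

Next come the transition states. The vinyl group stands on C9. The bond to ask about next is C9-C8. Bond orders are Wiberg bond orders in the IAO basis, at B3LYP-D3(BJ)/def2-SVP. The two members are about the same in the C9-C8 distance and the mean share of their change in bond order that the two forming bonds have made, all at the transition state.

The partner bond is C4-C3. C4 is joined to N2, and N2 is joined to C9. Here C4-C3 at the transition state of the hydrogen member, 2.49 Å, is longer than that bond at the transition state of the vinyl member, 2.31 Å. Inside the hydrogen member, C4-C3 at the transition state of the hydrogen member, 2.49 Å, is longer than C9-C8, 2.42 Å, and C9-C8 and C4-C3 are about equally far along at the transition state of the hydrogen member. In the vinyl member, C4-C3 at the transition state of the vinyl member, 2.31 Å, is shorter than C9-C8, 2.43 Å.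

How evenly do the two bonds change? The synchronicity at the transition state of the hydrogen member, 0.97, is larger than that at the transition state of the vinyl member, 0.90. And where on the path do these saddle points stand? The transition state is early in both members. For the step as a whole, the reaction energy in electronic energy between the separate, relaxed molecules of the two sides at ωB97M-V/def2-TZVP//B3LYP-D3(BJ)/def2-SVP in the gas phase for the hydrogen member, -70.2 kcal/mol, is lower than that for the vinyl member, -65.0 kcal/mol.

And the C4-C3 distance at the transition state: does it go along with the barrier here?

In this pair the lower barrier in electronic energy above the separated molecules at ωB97M-V/def2-TZVP//B3LYP-D3(BJ)/def2-SVP in the gas phase goes with the longer C4-C3 distance at the transition state.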